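One bond has to break in `C[C:8]1=[CH:3][C@@H:6](C2OCCO2)[O:5]1>>C[C:8](/[CH:3]=[CH:6]/C1OCCO1)=[O:5]`, and that is O5-C6. No bond forms between atoms that start out apart. The other three changes concern bonds that stay in place: O5-C8 rises to a double bond, C3-C6 rises to a double bond, and C8-C3 drops to a single bond. As drawn, from left to right, this step is a four-electron ring opening of a 2H-oxete.

Let us read the left side of the board slowly. The reactant holds a four-membered ring. Its members are O5, C8, C3 and C6, with the double bond between C8 and C3. A methyl group stands on C8. C6 carries one hydrogen and a second ring. That second ring is five-membered, has two oxygens in it, and comes through the reaction unchanged.

Now the right side. C8 carries the methyl group and a double bond to O5. C3 and C6 are joined by a double bond, drawn trans, and the second ring is still attached to C6. O5 is bonded to one carbon only.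

So we have four bond changes to follow along one path. How high is the barrier? Where on the path does the transition state lie? In how many stages do the bonds change?

Before any energy goes up on the board, we fix our terms. Barriers are counted from the minimum at the reactant end of the path; unless something else is named they are given in electronic energy, in the gas phase, at B3LYP-D3(BJ)/def2-SVP. Likewise, by bond order is meant the Wiberg bond order in the IAO basis, by charge the IAO charge.

The pair of atoms to watch is O5 and C6. Looking at them, we find that at 27% of the stretch of the path in which the bonds change the electronic energy at B3LYP-D3(BJ)/def2-SVP in the gas phase is 20.0 kcal/mol above the minimum at the reactant end of the path, with O5-C6 at 1.80 Å (bond order 0.76).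

Next we turn to the top of the path. Where does it come? The transition state comes at 54% of the stretch of the path in which the bonds change, and judged by how far the bond changes have come, the transition state is central. How high is that top? The calculation gives the step a barrier of 25.8 kcal/mol in electronic energy above the minimum at the reactant end of the path at B3LYP-D3(BJ)/def2-SVP in the gas phase. Beside it stands a barrier of 28.4 kcal/mol in electronic energy above the minimum at the reactant end of the path at ωB97M-V/def2-TZVP//B3LYP-D3(BJ)/def2-SVP in the gas phase.

And how do the four changes run along the path? Along the path the bonds change in one stage. What about the one bond that breaks? O5-C6 is half changed at 56% of the stretch of the path in which the bonds change.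

Past the top we come back to the same two atoms, O5 and C6. Then, at 97% of the stretch of the path in which the bonds change the electronic energy at B3LYP-D3(BJ)/def2-SVP in the gas phase is 11.5 kcal/mol above the minimum at the reactant end of the path, with O5-C6 at 2.28 Å (bond order 0.12). The point at 97% of that stretch is not the path's end: its energy stands 37.4 kcal/mol above the minimum at the product end of the path. The step comes with a -25.9 kcal/mol reaction energy in electronic energy between the minima at the two ends of the path at B3LYP-D3(BJ)/def2-SVP in the gas phase.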